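`C#C[C@]12O[C@H]3OC[C@H]4C(=O)O[C@H](C[C@@]4(C)[C@@H]1[C:5]3=[O:3])[C@]2(C)O.[IrH+:1]<-1<-2<-3<-4<-5(<-[cH]6[cH]4[cH]3[cH-]2[cH]61)[N:7](S(C)(=O)=O)CC[NH2:4]5`

Start with the groups that sit next to the metal, at Ir1 in this drawing: `C#C[C@]12O[C@H]3OC[C@H]4C(=O)O[C@H](C[C@@]4(C)[C@@H]1[C:5]3=[O:3])[C@]2(C)O.[IrH+:1]<-1<-2<-3<-4<-5(<-[cH]6[cH]4[cH]3[cH-]2[cH]61)[N:7](S(C)(=O)=O)CC[NH2:4]5>>C#C[C@]12O[C@H]3OC[C@H]4C(=O)O[C@H](C[C@@]4(C)[C@@H]1[C@@H:5]3[OH:3])[C@]2(C)O.[Ir+:1]<-1<-2<-3<-45([N:7](CC[NH:4]5)S(C)(=O)=O)<-[cH]5[cH]1[cH-]4[cH]3[cH]52`. The ligands of Ir1 at the start include cyclopentadienyl and a mesylated ethylenediamine. N7 carries the sulfonyl group, and the carbon chain from N7 to N4 closes a chelate ring on Ir1. Now find the two hydrogens that move: Ir1 holds the hydride H1, and N4 carries two hydrogens, one of them H4. The charges drawn on the metal and on its ring cancel, and the complex is neutral. The partner is a cage of fused rings with a lactone, an alkyne, a tertiary alcohol and a ketone, whose carbon C5 bears O3. The source of both geometries and energies is a neural network potential named OrbMol v2.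

What happens to these atoms? The change drawn is a transfer of two hydrogens, one from iridium and one from nitrogen, to a carbonyl group. As drawn, C5-H1 and O3-H4 form, and Ir1-H1 and N4-H4 break. Look at the end of the drawing, and you find a secondary alcohol at C5 and a metal bearing the amido nitrogen N7 and the nitrogen N4. At the start and at the end the two drawn molecules lie together as a single complex. This is one step of the cycle, from a complex treated as formed.

The drawing gives you bonds, but it leaves the path open. Does one hydrogen run ahead of the other? The hydride still bridges metal and carbon at the transition state, nearer to carbon, while the proton is on the move. Ir1-H1 passes from 1.58 Å in the first minimum to 1.90 Å at the saddle point, and N4-H4 is 1.02 Å in the first minimum and 1.09 Å at the transition state. At the saddle point C5-H1 is 1.25 Å, in the second minimum 1.09 Å. O3-H4 is 0.98 Å in the second minimum. The saddle-point length of O3-H4 is left out, as the method fixes it less well. How do the travelling hydrogens line up with their partners? The angle Ir1-H1-C5 measures 148° in the transition structure, and at the saddle point the angle N4-H4-O3 comes to 161°. What becomes of the carbonyl group? At the saddle point O3-C5 stands at 1.30 Å; it is 1.20 Å in the first minimum and 1.40 Å in the second minimum. And what do the nitrogens on the metal do? Ir1-N4 moves from 2.13 Å in the first minimum to 2.10 Å at the saddle and to 1.94 Å in the second minimum, and Ir1-N7 is 2.09 Å in the first minimum, 2.06 Å at the saddle and 2.02 Å in the second minimum.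

OrbMol v2 aims to copy ωB97M-V/def2-TZVPD; a small network taught at that level on similar steps corrected its electronic energies. What, then, does the step cost you? Barriers are counted from the starting minimum, as gas-phase electronic energy. On that scale you pay a barrier of 20.0 kcal/mol. The barrier is counted from a single arrangement and conformer of the partners, and a lower one may exist. The step ends 1.9 kcal/mol above its start. The complex at the end faces 18.1 kcal/mol for the reverse step. Electronic energies contain no zero-point energy, and a hydrogen moves in this step.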